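`CO[C:4](=[CH2:6])[O:2][CH2:9][C:7]#[C:1]c1cccc(Cl)c1>>CO[C:4]([CH2:6][C:1](c1cccc(Cl)c1)=[C:7]=[CH2:9])=[O:2]`

`CO[C:4](=[CH2:6])[O:2][CH2:9][C:7]#[C:1]C1CCCC1>>CO[C:4]([CH2:6][C:1](C1CCCC1)=[C:7]=[CH2:9])=[O:2]`

Read from left to right, both reactions drawn here are of one class: each is a propargyl Claisen-type [3,3]-sigmatropic rearrangement to an allene.

The single change between the two structures is the group on C1: the 3-chlorophenyl member carries a 3-chlorophenyl group there, the cyclopentyl member a cyclopentyl group. The rest of the two reactants is the same. Each is a ketene acetal in which C4 bears a methoxy group and O2 and is joined by a double bond to the terminal methylene carbon C6. O2 is bonded to the methylene carbon C9, and C9 to C7, which is joined to C1 by a triple bond.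

In both reactions C6-C1 forms and O2-C9 breaks. C4-O2 rises to a double bond, C6-C4 drops to a single bond and C9-C7 rises to a double bond. C7-C1, triple in the reactant, is a double bond in the product. C1, C7, C9, O2, C4 and C6 are the reacting atoms, and at the transition state they form a ring of six atoms.

The changed group stands directly on C1, the atom at which the new bond to C6 closes. The chlorine atom of the 3-chlorophenyl member stands on the benzene ring, outside the reacting atoms.

Each product is a methyl ester, with C4 as the carbonyl carbon, O2 as the carbonyl oxygen and C6 as the methylene carbon between C4 and C1. C1, C7 and C9 form an allene with a terminal methylene at C9, and C1 still bears the group of its member.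

One set of geometries, from the gas phase, serves both media; electronic energy and the level B3LYP-D3(BJ)/def2-SVP apply to every barrier here; the zero of both barriers is the reactant at its lowest located minimum; which barrier is the lower is said only for gaps over 1.0 kcal/mol.

In the gas phase, the 3-chlorophenyl member has a barrier of 20.6 kcal/mol and the cyclopentyl member one of 22.0 kcal/mol, a gap of 1.4 kcal/mol with the 3-chlorophenyl member as the lower.

In a conductor-like polarizable continuum model of acetonitrile one finds a barrier of 21.0 kcal/mol for the 3-chlorophenyl member and of 22.2 kcal/mol for the cyclopentyl member; between the two lies a gap of 1.2 kcal/mol, the 3-chlorophenyl member being the lower.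

The 3-chlorophenyl member's barrier moves by +0.4 kcal/mol from the gas phase to the conductor-like model of acetonitrile, the cyclopentyl member's by +0.2 kcal/mol; with its sign, as the cyclopentyl member's barrier less the 3-chlorophenyl member's, the gap reads +1.4 kcal/mol and then +1.2 kcal/mol: a move of 0.2 kcal/mol.

Among 100 counted pairs that 73 reactions of the class form, by size, the median move is 0.4 kcal/mol for a barrier and 0.4 kcal/mol for a gap, and eight gaps of ten move by 0.7 kcal/mol or less; where the gap is called in the gas phase, in 77 pairs, the order holds in the conductor-like model of acetonitrile in 75, turns in none and is too close to call in 2; this pair is among those counted.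

For a further pair of this class, what the gap is in the gas phase serves as the estimate in the conductor-like model of acetonitrile, and eight of ten stay within 0.7 kcal/mol of that; a barrier's own median move, 0.4 kcal/mol, does not exceed a gap's 0.4 kcal/mol; these numbers are on the change of medium alone, not on how true the continuum model is.

Here the gap moves by 0.2 kcal/mol, which is within the allowance of 0.7 kcal/mol; the order of the two holds, with the 3-chlorophenyl member the lower in the gas phase as in the conductor-like model of acetonitrile.

How often such an estimate holds was counted on some computed cases of the class; for further cases it may hold less often.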